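Which groups sit on or next to the reacting atoms? You can read that off the drawing: `O=[S@@:7](c1ccccc1)[O:2][CH2:8][C:1]#[C:5]c1ccco1>>O=[S:7](c1ccccc1)(=[O:2])[C:5](c1ccco1)=[C:1]=[CH2:8]`.

The step drawn here, read from left to right, is a [2,3] rearrangement of a propargyl sulfinate to an allenyl sulfone.

Start at sulfur in the reactant. S7 carries a phenyl ring, a doubly bonded oxygen and the singly bonded oxygen O2, and the drawing gives S7 a defined configuration. O2 links S7 to C8, a methylene carbon. C8 is bonded to C1, and a triple bond joins C1 to C5. What sits at the other end of that triple bond? C5 bears a furan ring, attached through the ring carbon next to the furan oxygen.

Now, what has to change? C5-S7 forms, a new bond between sulfur and the carbon that bears the furan ring. C8-O2 breaks, and with it the link from the methylene carbon to oxygen is lost. O2-S7 rises to a double bond, and C1-C8 rises to a double bond as well. C5-C1, a triple bond in the reactant, is drawn as a double bond in the product.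

What do you find in the product? S7 now has two doubly bonded oxygens, the phenyl ring and C5, and the drawing gives it no configuration. C1 is the middle carbon of the allene, doubly bonded to C5 and to the methylene carbon C8. And at the saddle point? The reacting atoms S7, O2, C8, C1 and C5 form a ring of five atoms.

The geometries are those optimised in the gas phase, and a solvent model enters by single-point energies on them; a barrier is counted from the reactant at its lowest located minimum; the level is B3LYP-D3(BJ)/def2-SVP throughout, and the kind of energy is electronic. This step has a barrier of 31.6 kcal/mol in the gas phase and one of 30.5 kcal/mol in a conductor-like polarizable continuum model of acetonitrile; the shift with the change of medium is -1.1 kcal/mol. In the class as counted, 85 steps, this change of medium moves the barrier by -1.9 kcal/mol in the median; -3.0 kcal/mol to -1.3 kcal/mol covers eight of ten steps; this step belongs to those counted and lies above that span. When a further step of the class is taken up, the class's rule gives that step's barrier in the conductor-like model of acetonitrile as the one in the gas phase less 1.9 kcal/mol, plus or minus 1.1 kcal/mol, the farthest that the span runs from its median; such a margin leaves the continuum model's own error aside; more than half of the median shift is margin here (1.1 kcal/mol of 1.9 kcal/mol): the direction carries to a further step, the size much less so. Taking this step as the case, 31.6 kcal/mol less 1.9 kcal/mol is 29.7 kcal/mol, while the conductor-like model of acetonitrile gives 30.5 kcal/mol, a distance of 0.8 kcal/mol, inside the margin; had nothing been taken off, 1.1 kcal/mol would lie between the two; the margin goes by the span's longer side, so a step past the end that lies nearer the median may still be inside it. A basis as small as def2-SVP describes oxidised sulfur poorly. On the same geometries the more reliable ωB97M-V/def2-TZVP gives this step a gas-phase barrier of 25.4 kcal/mol.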